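`CC(C)[C:3]#[N+:5][O-:9].C[C:6]([N+](=O)[O-])=[CH2:8]`

Exam question: in nine members of one cycloaddition, which differ only in the group on C6 of the alkene, which quantity at the transition state goes along with the barrier?

Start with the reacting atoms and their neighbours. The nitrile oxide `CC(C)[C:3]#[N+:5][O-:9]` is the same molecule in all nine members. Its C3 carries an isopropyl group and is bonded to N5, and N5 is bonded to O9, the terminal atom of the chain. In the alkene partner, C6 carries a methyl group and the group that varies, while C8 is a bare methylene end with two hydrogens. The nitro member shows the labels: `CC(C)[C:3]#[N+:5][O-:9].C[C:6]([N+](=O)[O-])=[CH2:8]>>CC(C)[C:3]1=[N:5][O:9][CH2:8][C@@:6]1(C)[N+](=O)[O-]`.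

Two bonds form in every member, C3-C6 and O9-C8. None of the drawn bonds breaks. C3-N5 drops to a double bond, and C6-C8 drops to a single bond. At the transition state the reacting atoms form a ring of five atoms. The drawn product has a ring of five atoms too, running C3, N5, O9, C8, C6 and back to C3. In that product C6 holds four substituents: C3, C8, the methyl group and the group that varies.

What differs is that one group alone. It sits directly on C6, a reacting atom, and its point of attachment lies two bonds from C8. The members sort by the atom that the group binds to C6. Nitrogen is that atom in the nitro member, `[CH2:8]=[C:6](C)[N+](=O)[O-]`, where it bears two oxygens. A halogen stands there in the bromo member, `[CH2:8]=[C:6](C)Br`, the fluoro member, `[CH2:8]=[C:6](C)F`, and the chloro member, `[CH2:8]=[C:6](C)Cl`. Carbon stands there in three members: the trifluoromethyl member, `[CH2:8]=[C:6](C)C(F)(F)F`, with three fluorines on that carbon; the hydroxymethyl member, `[CH2:8]=[C:6](C)CO`, with one oxygen and two hydrogens on it; and the formyl member, `[CH2:8]=[C:6](C)C=O`, with a double bond from it to oxygen. For the formyl member the transition state is s-trans. In the two remaining members a single atom bridges C6 and a methyl group: sulfur in the methylthio member, `C=C(C)SC`, and oxygen in the methoxy member, `C=C(C)OC`.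

How high are the barriers, and how wide is their span? Energies are given in electronic energy at ωB97M-V/def2-TZVP//B3LYP-D3(BJ)/def2-SVP in the gas phase, unless something else is named, and a barrier is counted from the separated molecules. The lowest barriers in electronic energy above the separated molecules at ωB97M-V/def2-TZVP//B3LYP-D3(BJ)/def2-SVP in the gas phase in the series are about the same: 10.4 kcal/mol for the formyl member and 10.4 kcal/mol for the nitro member. The highest barrier in electronic energy above the separated molecules at ωB97M-V/def2-TZVP//B3LYP-D3(BJ)/def2-SVP in the gas phase in the series is 20.4 kcal/mol, for the methoxy member. The nine members cover a range of 10.0 kcal/mol between the lowest and the highest value of the barrier in electronic energy above the separated molecules at ωB97M-V/def2-TZVP//B3LYP-D3(BJ)/def2-SVP in the gas phase in the series. The other six members come in pairs. For two of the halogen members, the barrier in electronic energy above the separated molecules at ωB97M-V/def2-TZVP//B3LYP-D3(BJ)/def2-SVP in the gas phase for the bromo member, 16.1 kcal/mol, is lower than that for the fluoro member, 19.1 kcal/mol. The third halogen member stands beside a member with carbon on C6, and the barrier in electronic energy above the separated molecules at ωB97M-V/def2-TZVP//B3LYP-D3(BJ)/def2-SVP in the gas phase for the trifluoromethyl member, 13.6 kcal/mol, is lower than that for the chloro member, 17.0 kcal/mol. Of the pair that remains, the barrier in electronic energy above the separated molecules at ωB97M-V/def2-TZVP//B3LYP-D3(BJ)/def2-SVP in the gas phase for the methylthio member, 17.3 kcal/mol, is higher than that for the hydroxymethyl member, 15.9 kcal/mol.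

What else changes from member to member? Charges and the progress of the bonds are the places to look. By bond order is meant the Wiberg bond order in the IAO basis, by charge the IAO charge, at B3LYP-D3(BJ)/def2-SVP. Where on the path do the saddle points lie? The transition state is early in all nine members.

C6 bears the group that varies. Its charge at the saddle point is the next quantity to read. The optimised structures carry 0.01 e on C6 at the transition state of the nitro member, -0.05 e on C6 at the transition state of the bromo member and 0.26 e on C6 at the transition state of the fluoro member. Beside these stand -0.08 e on C6 at the transition state of the trifluoromethyl member, -0.01 e on C6 at the transition state of the chloro member and -0.02 e on C6 at the transition state of the hydroxymethyl member. The remaining three have -0.10 e on C6 at the transition state of the methylthio member, -0.06 e on C6 at the transition state of the formyl member and 0.19 e on C6 at the transition state of the methoxy member. Does the charge on C6 at the transition state go along with the barrier here?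

Among the nine members, in nineteen of the twenty-seven pairs that differ in both, the lower barrier in electronic energy above the separated molecules at ωB97M-V/def2-TZVP//B3LYP-D3(BJ)/def2-SVP in the gas phase goes with the more negative charge on C6 at the transition state, in the other eight with the more positive: the two do not go one way together; in five further pairs the barrier differs though that charge does not.

Now the lengths of the two new bonds. Each member has one pair of them, the new carbon-carbon bond and the new carbon-oxygen bond. The calculation places 2.24 Å for C3-C6 and 2.10 Å for O9-C8 at the transition state of the nitro member, 2.19 Å for C3-C6 and 2.23 Å for O9-C8 at the transition state of the bromo member and 2.16 Å for C3-C6 and 2.27 Å for O9-C8 at the transition state of the fluoro member. Beside these stand 2.26 Å for C3-C6 and 2.18 Å for O9-C8 at the transition state of the trifluoromethyl member, 2.18 Å for C3-C6 and 2.24 Å for O9-C8 at the transition state of the chloro member and 2.21 Å for C3-C6 and 2.26 Å for O9-C8 at the transition state of the hydroxymethyl member. The remaining three have 2.19 Å for C3-C6 and 2.24 Å for O9-C8 at the transition state of the methylthio member, 2.24 Å for C3-C6 and 2.11 Å for O9-C8 at the transition state of the formyl member and 2.15 Å for C3-C6 and 2.24 Å for O9-C8 at the transition state of the methoxy member. C3-C6 and O9-C8 are about equally far along at the transition state of the trifluoromethyl member. Does the O9-C8 distance at the transition state go along with the barrier here?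

Among the nine members, in every pair that differs in both, the lower barrier in electronic energy above the separated molecules at ωB97M-V/def2-TZVP//B3LYP-D3(BJ)/def2-SVP in the gas phase goes with the shorter O9-C8 distance at the transition state; in eleven further pairs the barrier differs though that distance does not.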